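Student: People quote several barriers for one step, so what does "the barrier" actually mean here?

Tutor: Let us begin with the structures. In `CCC[C:6]#[N+:1][N-:2]C`, a propyl group sits on C6 and a methyl group sits on N2. N1 stands between those two atoms with a formal positive charge, and N2 carries a formal negative one. The partner `[CH2:9]=[O:4]` has two hydrogens on C9, which is joined to O4. The step as drawn is `CCC[C:6]#[N+:1][N-:2]C.[CH2:9]=[O:4]>>CCC[C:6]1=[N:1][N:2](C)[CH2:9][O:4]1`.

As drawn, from left to right, this step is a 1,3-dipolar cycloaddition of a nitrile imine to a carbonyl group.

C6-O4 and N2-C9 are the new bonds, C6-N1 drops from a triple to a double bond, and O4-C9 drops to a single bond. The new ring holds five atoms: C6, N1, N2, C9 and O4.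

Three questions are open now. How high is the saddle point? In which kind of energy is that height counted? How far does the number move when the kind of energy or the method changes?

To answer them, we need a convention: energies are given in electronic energy at ωB97M-V/def2-TZVP//B3LYP-D3(BJ)/def2-SVP in the gas phase and a barrier is counted from the complex of the two partners, unless something else is named. On that footing, the calculation finds a barrier that comes to 3.8 kcal/mol in electronic energy above the complex of the two partners at ωB97M-V/def2-TZVP//B3LYP-D3(BJ)/def2-SVP in the gas phase.

Now keep the same saddle point and change the kind of energy, one term at a time. The first term brings a barrier that comes to 4.5 kcal/mol in electronic energy with zero-point energy above the complex of the two partners at ωB97M-V/def2-TZVP//B3LYP-D3(BJ)/def2-SVP in the gas phase. Next on the ladder stands a barrier that comes to 3.4 kcal/mol in enthalpy above the complex of the two partners at ωB97M-V/def2-TZVP//B3LYP-D3(BJ)/def2-SVP in the gas phase. Free energy brings a barrier that comes to 6.7 kcal/mol in free energy (harmonic, 1 atm) above the complex of the two partners at ωB97M-V/def2-TZVP//B3LYP-D3(BJ)/def2-SVP in the gas phase. Another treatment of the low modes brings a barrier that comes to 5.9 kcal/mol in free energy (low modes after Grimme, 1 atm) above the complex of the two partners at ωB97M-V/def2-TZVP//B3LYP-D3(BJ)/def2-SVP in the gas phase.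

One more choice remains for a free energy. The standard state of a free energy for dissolved species is the reference concentration at which each species is counted. With that reference, the harmonic treatment has a barrier that comes to 6.7 kcal/mol in free energy (harmonic, 1 M) above the complex of the two partners at ωB97M-V/def2-TZVP//B3LYP-D3(BJ)/def2-SVP in the gas phase. The other treatment of the low modes has a barrier that comes to 5.9 kcal/mol in free energy (low modes after Grimme, 1 M) above the complex of the two partners at ωB97M-V/def2-TZVP//B3LYP-D3(BJ)/def2-SVP in the gas phase.

Now return to electronic energy, keep the geometries, and change the method. Level after level on the same structures (the saddle point and the minima on both sides, from B3LYP-D3(BJ)/def2-SVP), the barrier in electronic energy above the complex of the two partners in the gas phase reads 3.9 kcal/mol at B3LYP-D3(BJ)/def2-SVP, 3.0 kcal/mol at B3LYP-D3(BJ)/6-31G(d), 4.6 kcal/mol at M06-2X/6-311+G(d,p), 4.7 kcal/mol at ωB97X-D/def2-SVP and 3.8 kcal/mol at ωB97M-V/def2-TZVP.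

Each of these methods can also be compared with the level that produced the geometries. First, set against B3LYP-D3(BJ)/def2-SVP, B3LYP-D3(BJ)/6-31G(d)//B3LYP-D3(BJ)/def2-SVP moves the barrier, counted from the complex of the two partners, by 0.9 kcal/mol: the two values count as about the same; both barriers are in electronic energy in the gas phase. Next, set against B3LYP-D3(BJ)/def2-SVP, M06-2X/6-311+G(d,p)//B3LYP-D3(BJ)/def2-SVP moves the barrier, counted from the complex of the two partners, by 0.7 kcal/mol: the two values count as about the same; both barriers are in electronic energy in the gas phase. Finally, set against B3LYP-D3(BJ)/def2-SVP, ωB97X-D/def2-SVP//B3LYP-D3(BJ)/def2-SVP moves the barrier, counted from the complex of the two partners, by 0.8 kcal/mol: the two values count as about the same; both barriers are in electronic energy in the gas phase.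

The path ends in the ring `CCCC1=NN(C)CO1`. The step has a -50.2 kcal/mol reaction energy in electronic energy between the minima at the two ends of the path at B3LYP-D3(BJ)/def2-SVP in the gas phase. The path shows a -58.9 kcal/mol reaction energy in electronic energy between the minima at the two ends of the path at ωB97M-V/def2-TZVP//B3LYP-D3(BJ)/def2-SVP in the gas phase.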